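`c1(-c2c3C(N([CH2:4][C:6]([N:1]([CH3:2])[CH2:3]CC)=[O:5])Cc3nc(c2CN)C)=O)c(Cl)cc(Cl)cc1`

On N1 sit a methyl group, C2, and a propyl chain that enters through its methylene C3. On C6 sit the carbonyl oxygen O5 and the methylene C4, and C4 leads on to the nitrogen of a lactam ring fused to a pyridine. That pyridine carries a methyl group, an aminomethyl group and a dichlorophenyl ring. You asked what moves in this molecule, and here it is whole: `c1(-c2c3C(N([CH2:4][C:6]([N:1]([CH3:2])[CH2:3]CC)=[O:5])Cc3nc(c2CN)C)=O)c(Cl)cc(Cl)cc1`.

What happens here is a turn around the bond from carbon to nitrogen in a tertiary amide. Take C6-N1 as the axis, with O5 and C4 at one end and C2 and C3 at the other. OrbMol v2 (a neural network potential) gave energies and geometries. The lactam, the pyridine and the dichlorophenyl ring ride along beyond C4, and the eye belongs on the atoms around the axis.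

The drawing gives the connections and leaves the shape open, and you can put that to it in questions. Which group on N1 lies on the side of O5 at the start, and which at the end? How far does the turn carry each of them around the axis? Does C6-N1 stretch on the way over, and does N1 stay planar or fold into a pyramid? Does the carbonyl feel the turn, and does C6-C4? How high is the pass, and do the two ends lie level?

Take the ends first. The side of O5 is held by C3 in the form it leaves and by C2 in the form it reaches. Now follow the turning itself. In the form it leaves the torsion angle O5-C6-N1-C3 is about -5°, at the transition state 65°, in the form it reaches about 170°. In the form it leaves the dihedral angle O5-C6-N1-C2 is about -170°, at the saddle point -65°, in the form it reaches about 5°. At the saddle point both groups on N1 lean toward O5, one on each face of the carbonyl plane. Next come the lengths and angles. C6-N1 is 1.36 Å in the form it leaves, 1.43 Å in the transition structure and 1.36 Å in the form it reaches. In the form it leaves the sum of the three bond angles at N1 is 358°, at the saddle point about 340°, in the form it reaches 359°. C6-O5 runs from 1.22 Å in the form it leaves to 1.20 Å at the transition state and to 1.22 Å in the form it reaches. In the form it leaves C6-C4 is 1.53 Å, at the saddle point 1.52 Å, in the form it reaches 1.53 Å.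

The potential stands in for ωB97M-V with def2-TZVPD. With the shape in hand, turn to the cost. The scale is gas-phase electronic energy, from the starting minimum, save where noted. The end lies at 0.4 kcal/mol in electronic energy against the start, which counts as level. The free energy of the step at 298 K comes to 0.3 kcal/mol. The turn itself crosses a saddle point 16.9 kcal/mol above the start in electronic energy and carries a barrier of 16.8 kcal/mol in free energy at 298 K, low modes after Grimme. The path started from one initial conformer. The propyl chain, C4 and the dichlorophenyl ring all hang on single bonds that can turn as well. Just one of the two paths over the top was followed.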